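The forecaster could see the two structures, the bonds that change, the level, the medium and what was asked; it could see no number of the calculation. The reaction as drawn is `C[SiH2:2][C:9](C1CCCC1)=[O:1]>>C[SiH2:2][O:1][C:9]C1CCCC1`. The step drawn here, read from left to right, is a 1,2-shift of silicon from carbon to oxygen in an acylsilane.

On the left, Si2 bears a methyl group and two hydrogens and is bonded to C9, the carbonyl carbon. O1 is joined to C9 by a double bond, and C9 also carries the cyclopentyl group. The cyclopentyl group is a five-membered ring of carbon atoms. On the right, O1 stands between Si2 and C9, and C9 has only O1 and the ring as neighbours. Reading one side against the other, the Si2-O1 bond forms and the Si2-C9 bond breaks, and C9-O1 drops to a single bond. The methyl group and the two hydrogens stay on silicon on both sides, and the ring keeps all of its bonds.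

The forecaster pictured silicon sliding across the carbon-oxygen double bond in a bridged arrangement of Si2, C9 and O1. The forecaster reasoned that silicon should favour oxygen over carbon as a bonding partner. The forecaster judged that the carbene on the right should still be a high-energy species and that the step should therefore be uphill. The forecaster assumed that the oxygen lone pair and the cyclopentyl group would offset this only in part. The forecaster inferred the height of the barrier from that uphill character and from the bridged geometry. Since the step was expected to be uphill, the transition state should resemble the product and lie late. The forecaster reasoned that silicon could keep partial bonds to both partners at once. Si2-C9 would therefore be stretched at the transition state, and Si2-O1 would still be somewhat long.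

From here on the calculation speaks, and its energies need a convention. The level is ωB97M-V/def2-TZVP//B3LYP-D3(BJ)/def2-SVP in the gas phase, the energies are given in electronic energy and a barrier is counted from the minimum at the reactant end of the path, unless something else is named. The two ends of the path are separated by a 26.8 kcal/mol reaction energy at ωB97M-V/def2-TZVP//B3LYP-D3(BJ)/def2-SVP in the gas phase, in electronic energy, between the minima at the two ends of the path. The climb to the saddle point is the next question, and the surroundings of the molecule come up with it. The barrier, counted from the reactant at its lowest located minimum, rises by 1.1 kcal/mol on the way from the gas phase into a conductor-like polarizable continuum model of acetonitrile, at B3LYP-D3(BJ)/def2-SVP, in electronic energy. The barrier, counted from the reactant at its lowest located minimum, moves by 0.7 kcal/mol on the way from the gas phase into the SMD (solvation model based on density) continuum model of acetonitrile, at B3LYP-D3(BJ)/def2-SVP, in electronic energy: the two values count as about the same. The choice of functional and basis set remains to be looked at. The barrier in electronic energy above the minimum at the reactant end of the path in the gas phase, always with the saddle point and the minima on both sides as optimised at B3LYP-D3(BJ)/def2-SVP, comes to 37.4 kcal/mol at B3LYP-D3(BJ)/def2-SVP, 32.6 kcal/mol at B3LYP/6-31G(d), 33.7 kcal/mol at B3LYP-D3(BJ)/def2-TZVP, 34.9 kcal/mol at M06-2X/6-311+G(d,p) and 30.2 kcal/mol at ωB97M-V/def2-TZVP. The blind forecast of 29.0 kcal/mol for the barrier in electronic energy above the minimum at the reactant end of the path at ωB97M-V/def2-TZVP//B3LYP-D3(BJ)/def2-SVP in the gas phase came out 1.2 kcal/mol too low, which counts as a hit.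

The saddle point itself has a single imaginary frequency of 155i cm-1, and the path runs in one stage. Its geometry can now be read bond by bond. On the carbon side, the optimised structures have Si2-C9 measuring 1.95 Å at the reactant end of the path and Si2-C9 measuring 2.07 Å at the transition state. The forecast of 2.25 Å for Si2-C9 came out 0.18 Å too long. On the oxygen side, the path ends with Si2-O1 measuring 1.73 Å at the product end of the path, and the saddle point has Si2-O1 measuring 1.83 Å at the transition state. For this bond, the forecast of 1.95 Å for Si2-O1 came out 0.12 Å too long, which counts as a hit.

The motion that carries the system over the saddle point divides between the two bonds: Si2-O1 makes up 29% of the stretching of the two forming and breaking bonds in the imaginary mode, and Si2-C9 makes up 71% of the stretching of the two forming and breaking bonds in the imaginary mode. Electron counts give a second view of the same structure, and the bond orders are of Wiberg's kind, in the IAO basis and the charges are IAO charges, at B3LYP-D3(BJ)/def2-SVP. The saddle point has a bond order of 0.45 for Si2-O1 at the transition state, a bond order of 0.48 for Si2-C9 and a bond order of 1.57 for C9-O1. Silicon carries 0.69 e on Si2 at the reactant end of the path, then 0.95 e on Si2 at the transition state. The carbon atom carries 0.15 e on C9 at the reactant end of the path, then 0.06 e on C9 at the transition state. The oxygen atom carries -0.38 e on O1 at the reactant end of the path, then -0.47 e on O1 at the transition state.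

How far each bond has come is the remaining question. Si2-O1 has made 63% of its change in bond order, and Si2-C9 has made 48% of its change in bond order. On average the two forming and breaking bonds stand at 55% of their change in bond order. In the same terms, at the transition state, Si2-C9 is less advanced than Si2-O1. On the character of the saddle point, the blind forecast that the transition state would be late does not hold: the saddle point is central.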